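How high is the barrier for this step, and how long is the forming bond at the transition state: `Cn1cc(C=C2C(=O)OC(C)(C)OC2=O)[c:7]2c1cc[c:1]([N+](=O)[O-])[cH:3]2.[CH3:2]>>Cn1cc(C=C2C(=O)OC(C)(C)OC2=O)[c:7]2c1C=C[C:1]([N+](=O)[O-])[C@@H:3]2[CH3:2]`?

The forecaster's first thought on seeing these structures was that C3 would change from planar to tetrahedral and that the ring would give up its benzene-type stabilisation. It expected the odd electron to move onto C1 and to spread toward the nitrogen-containing ring. Let us go through its estimate patiently, since each step of it can be made from the drawing alone.

The forecaster reasoned from methyl addition to a plain benzene ring, and it argued that two factors should bring this barrier down. It thought the nitro group on C1 should stabilise the developing radical directly. It also reasoned that polar effects should mildly favour attack on an electron-poor ring by a slightly nucleophilic methyl radical. The forecaster judged that extended delocalisation across the fused system should help further. The forecaster assumed that the methyl radical would approach roughly perpendicular to the ring plane. It judged that the substituent on the neighbouring pyrrole carbon and the nitro group beside C3 should therefore cost little. It reasoned that a clearly exothermic step should have an early transition state. It inferred that the forming bond would then be long.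

Now we can turn to the calculation, with one convention for all its energies: gas-phase electronic energy is meant, measured from the isolated molecules. The source of both energies and geometries is OrbMol v2, which is a neural network potential. As drawn, the step is an addition of a small carbon radical to a ring carbon of a six-membered aromatic ring.

Take the energies of the step first. The two sides differ by a reaction energy of -25.1 kcal/mol between the separate, relaxed molecules of both sides. The climb comes out as a barrier of 4.6 kcal/mol. On that height, the blind forecast of 6.0 kcal/mol for the barrier turned out 1.4 kcal/mol too high. The path was traced from a single starting conformer.

Next look at the ring. In the drawn product, C3-C1 and C7-C3 each drop to a single bond. For C3-C1, the three pictures give C3-C1 of length 1.38 Å at the start of the path, C3-C1 at 1.40 Å in the transition structure and C3-C1 at 1.50 Å at the path's end. The same three pictures give a C7-C3 separation of 1.39 Å at the path's start, C7-C3 at 1.41 Å in the transition state and C7-C3 at 1.50 Å in the path's last minimum.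

Your second question concerns the new bond, C3-C2, which forms in this step. The right-hand side of the drawing has a C3-C2 distance of 1.55 Å at the end of the path. That leaves the saddle point, with C3-C2 measuring 2.27 Å at the saddle. The forecast of 2.32 Å for C3-C2 was 0.05 Å too long. The potential approximates ωB97M-V in def2-TZVPD. A fit to DFT on steps of this kind raised the energy of the separated reactants by four tenths of a kcal/mol.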